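Bonds have to be made and broken in `C1C[C@H:1]([CH:2]2CC2)[O:8]1>>C1C[C-:1]=[O+:8]1.C1C[CH2:2]1`: the C2-H1 bond forms, the C1-H1 bond breaks and the C2-C1 bond breaks. A class here gathers steps in which the same bonds change; in this step a carbon-hydrogen bond forms, a carbon-carbon bond breaks, a carbon-hydrogen bond breaks and a carbon-oxygen single bond becomes a double bond; its fellow members are steps that start from one molecule, from two public data sets, recomputed here. The class takes in which changing bonds share an atom and leaves out all else in a structure; in size the members go up to 10 non-hydrogen atoms. The reactant is a single molecule, a saturated four-membered ring of three carbon atoms and the oxygen O8. C1 is a ring carbon bonded to O8, and the other two ring carbons are methylene groups. C1 bears the hydrogen H1 and a cyclopropyl group, attached through C2, a carbon of that three-membered ring which bears one hydrogen of its own. The hydrogen H1 changes partner, from C1 to C2. The cyclopropyl carbons separate from the four-membered ring in the same step. The C1-O8 bond rises to a double bond. At the saddle point three of the four named atoms, C1, C2 and H1, form a ring, and O8 lies outside it. Two molecules result. One is cyclopropane, where C2 bears two hydrogens, one of them the former H1. The other is a four-membered ring with a double bond between C1 and O8; C1 bears no hydrogen and a formal negative charge, and O8 bears a formal positive charge. The two barriers are taken from the minimum at the reactant end of the path; one level serves throughout, B3LYP-D3(BJ)/def2-SVP in the gas phase, for geometries and harmonic frequencies too; in this class one molecule passes through the saddle point. No vibration is ever at rest; what all of them keep at absolute zero is the zero-point energy, and its change enters the barrier. A correction of -4.8 kcal/mol leads from this step's barrier of 86.2 kcal/mol in electronic energy to 81.4 kcal/mol with zero-point energy. The class is counted over 199 steps: their median correction is -4.3 kcal/mol, and four in five of them fall between -5.3 kcal/mol and -3.2 kcal/mol; the step told here lies inside that range. To estimate a further step of this class, take 4.3 kcal/mol off its electronic barrier and expect to be within 1.1 kcal/mol, as for at least four in five counted steps. The rule's answer for this step is 81.9 kcal/mol, the calculated barrier 81.4 kcal/mol; they part by 0.5 kcal/mol: inside the margin.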